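`C=CC[N+:4](=[CH2:1])[O-:8].C[Se][CH:2]=[CH2:6]>>C=CC[N:4]1[CH2:1][CH2:6][C@H:2]([Se]C)[O:8]1`

`C=CC[N+:4](=[CH2:1])[O-:8].C1CC1[CH:2]=[CH2:6]>>C=CC[N:4]1[CH2:1][CH2:6][C@H:2](C2CC2)[O:8]1`

Each of the two reactions drawn here, read from left to right, is a 1,3-dipolar cycloaddition of a nitrone to an alkene.

Same in both members: the nitrone. C1 is a methylene end, double-bonded to N4; N4 carries the positive charge, O8 on it carries the negative one, and an allyl group sits on N4 as its third substituent. The allyl double bond is a bystander in the drawing, unchanged from left to right. The other partner in each member is a monosubstituted alkene: C6 is its bare methylene end, C2 the carbon that carries the substituent. Two bonds form, C1-C6 and O8-C2, and none breaks as drawn. C1-N4 drops to a single bond, and C6-C2 drops to a single bond. The one change between the members is the group on C2: the methylseleno member has a methylseleno group there, attached through selenium, and the cyclopropyl member has a cyclopropyl group, attached through a ring carbon. This group stands directly on a reacting atom, the one that takes the new bond to O8. Each product is an isoxazolidine, a five-membered ring running N4, C1, C6, C2, O8 and back to N4. The allyl group stays on N4, the group from the alkene stays on C2, and C2 is a stereocentre as drawn.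

For either member a barrier is the height above the separated molecules; one set of geometries, from B3LYP-D3(BJ)/def2-SVP, serves both levels; gaps of 1.0 kcal/mol or less are left uncalled; electronic energy and the gas phase apply to every barrier here.

At B3LYP/def2-SVP the barrier is 11.9 kcal/mol for the methylseleno member and 13.4 kcal/mol for the cyclopropyl member: the methylseleno member has the lower barrier, by 1.5 kcal/mol.

The barriers at B3LYP-D3(BJ)/def2-SVP are 4.8 kcal/mol for the methylseleno member and 6.4 kcal/mol for the cyclopropyl member; the methylseleno member's is the lower by 1.6 kcal/mol.

The change from B3LYP/def2-SVP to B3LYP-D3(BJ)/def2-SVP moves the methylseleno member's barrier by -7.1 kcal/mol and the cyclopropyl member's by -7.0 kcal/mol; taken as the cyclopropyl member's barrier less the methylseleno member's, the gap is +1.5 kcal/mol at B3LYP/def2-SVP and +1.6 kcal/mol at B3LYP-D3(BJ)/def2-SVP, a move of 0.1 kcal/mol.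

Among 348 counted pairs that 443 reactions of the class form, the same change of level moves a barrier by 8.8 kcal/mol in the median and a pair's gap by 0.5 kcal/mol, sizes without sign; eight of ten gaps move by 0.9 kcal/mol or less; 245 of the pairs have a gap that is called at B3LYP/def2-SVP: at B3LYP-D3(BJ)/def2-SVP the order is kept in 228 of these, turned round in none and too close to call in 17; the class's count takes in this pair too.

If a further pair of this class is in question, the gap at B3LYP/def2-SVP carries over to B3LYP-D3(BJ)/def2-SVP as it is, within 0.9 kcal/mol in eight cases of ten; against a gap's 0.5 kcal/mol, a barrier's own median move is 8.8 kcal/mol: twice as much or more; the 0.9 kcal/mol comes from the spread of the gaps' moves and says nothing of the error of either level.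

For this pair the gap's move is 0.1 kcal/mol: within the 0.9 kcal/mol that covers eight cases of ten; the order of the two holds, with the methylseleno member the lower at B3LYP/def2-SVP as at B3LYP-D3(BJ)/def2-SVP.

How often such an estimate holds was counted on some computed cases of the class; for further cases it may hold less often.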